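Student: What happens, bond by bond, when these two molecules meet?

Tutor: Let us start with the drawing and read the groups off it, atom by atom. Here is the step: `O=C(C(F)(F)F)[C:8]#[N+:3][S-:1].C/[N:9]=[CH:6]/CC(F)(F)F>>C[N:9]1[S:1][N:3]=[C:8](C(=O)C(F)(F)F)[C@@H:6]1CC(F)(F)F`. On the left partner, C8 carries a trifluoroacetyl group, a carbonyl group that bears a trifluoromethyl group. C8 is drawn with a triple bond to N3, and N3 is joined to S1. N3 bears the formal plus charge and S1 the formal minus charge. On the right partner, N9 carries a methyl group and is drawn with a double bond to C6. C6 carries a hydrogen and a methylene group, and that methylene group bears a trifluoromethyl group.

Now compare the two sides of the arrow. Two bonds form, C8-C6 and S1-N9, so a ring closes through C8, N3, S1, N9 and C6. The product as drawn has a five-membered ring and no formal charges. C6-N9 drops to a single bond. C8-N3 is drawn triple on the left and double on the right. The trifluoroacetyl group stays on C8, and the methyl group stays on N9.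

The step drawn here, read from left to right, is a 1,3-dipolar cycloaddition of a nitrile sulfide to an imine. This way round is computed here as a rival to the other one; whether partners of these two kinds take it in an experiment is not said here.

For the numbers that come next, barriers are counted from the complex of the two partners; unless something else is named they are given in electronic energy, in the gas phase, at B3LYP-D3(BJ)/def2-SVP; bond orders are Wiberg bond orders in the IAO basis.

Look at the two pairs of atoms that become bonded, C8 with C6 and S1 with N9. 24% into the stretch of the path in which the bonds change, the electronic energy at B3LYP-D3(BJ)/def2-SVP in the gas phase stands at 18.8 kcal/mol above the complex of the two partners; C8-C6 is 2.26 Å long (bond order 0.19), S1-N9 is 2.77 Å long (0.14).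

Where does the transition state lie? The transition state lies at 36% of the stretch of the path in which the bonds change.

How high is it? The calculation gives a barrier in electronic energy above the complex of the two partners at B3LYP-D3(BJ)/def2-SVP in the gas phase that comes to 20.0 kcal/mol. Beside it stands a barrier in electronic energy above the complex of the two partners at ωB97M-V/def2-TZVP//B3LYP-D3(BJ)/def2-SVP in the gas phase that comes to 21.5 kcal/mol.

How far have the bond changes come there? Judged by how far the bond changes have come at the transition state, 31% on average (under 40% early, over 60% late), the transition state is early; the per cent of the stretch says where it lies on the way, which is another measure. The path runs in one stage.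

Beyond the transition state, look again at C8 with C6 and at S1 with N9. 74% into the stretch of the path in which the bonds change, the electronic energy at B3LYP-D3(BJ)/def2-SVP in the gas phase stands at 2.7 kcal/mol above the complex of the two partners; C8-C6 is 1.60 Å long (bond order 0.89), S1-N9 is 2.32 Å long (0.70). The point at 74% of that stretch is not the path's end: its energy stands 24.4 kcal/mol above the minimum at the product end of the path. For the whole step, the calculation has a -21.7 kcal/mol reaction energy in electronic energy between the minima at the two ends of the path at B3LYP-D3(BJ)/def2-SVP in the gas phase. B3LYP-D3(BJ)/def2-SVP puts this step's reaction energy too high: on the same geometries ωB97M-V/def2-TZVP gives -35.9 kcal/mol.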